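Before any energy comes into it, look at what sits around the double bond. The alkene in the propyl case is `CCC[C:7]1=[CH:8]CCC1`: a five-membered carbon ring with one double bond, C7-C8. C8 carries one hydrogen and its ring neighbour. C7 carries no hydrogen at all: besides its two ring bonds it holds the propyl group. The other reactant is `[CH2:2]=[N+:5]=[N-:6]`, a chain of three atoms with a methylene end at C2, the central nitrogen N5 with its formal plus charge and the terminal nitrogen N6 with its formal minus charge.

The reaction as drawn is `[CH2:2]=[N+:5]=[N-:6].CCC[C:7]1=[CH:8]CCC1>>CCC[C@@:7]12CCC[C@@H:8]1[N:6]=[N:5][CH2:2]2`. Two bonds form, C2-C7 and N6-C8, and the reacting atoms C2, N5, N6, C8 and C7 make up a ring of five at the transition state. In the same step C7-C8 drops to a single bond and C2-N5 drops to a single bond. The product `CCC[C@@:7]12CCC[C@@H:8]1[N:6]=[N:5][CH2:2]2` has a new five-membered ring holding a nitrogen-nitrogen double bond, fused to the old carbon ring. C7 ends up with four carbon neighbours, and C8 ends up bound to N6.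

All four members follow this plan, and the same bonds are made. What differs is the group on C7, the very carbon that takes up C2. Beside the propyl case there are `[CH:8]1=[C:7](C2OCCO2)CCC1` with the 1,3-dioxolan-2-yl group, `CC(C)(C)[C:7]1=[CH:8]CCC1` with the tert-butyl group and `CC(C)[C:7]1=[CH:8]CCC1` with the isopropyl group. In every member the group stands directly on a reacting atom, and the surroundings of C8 stay the same. Sorted by the carbon attached to C7, the members fall into three sets. In propyl that carbon bears two hydrogens and the rest of the chain. In isopropyl and in 1,3-dioxolan-2-yl it bears one hydrogen and is a branch point, with two methyl groups in the one case and two ring oxygens in the other. In tert-butyl it bears no hydrogen and three methyl groups.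

From the structures one would expect the group on C7 to work in two ways: through its size as the carbon-carbon bond forms, and through what it does to the electron demand of the double bond. The forecaster reasoned that the carbon end of the dipole would react most easily with an electron-poorer alkene. It reasoned that the three alkyl groups would act nearly alike on the double bond and would differ mainly in how much they got in the way of C2. A propyl chain should swing aside and cost the least of the three. The forecaster expected isopropyl to cost more, with one methyl always close to the forming bond. The forecaster thought that tert-butyl would cost the most, since a methyl would stand in the path of C2 at every rotation. The forecaster judged that the 1,3-dioxolan-2-yl group would be about as large as isopropyl, but that its two oxygens would pull on the double bond and help the attack. It concluded that this help would outweigh the size and bring that member below even propyl.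

The climb to the transition state is the next thing to look at. Energies are given in electronic energy at ωB97M-V/def2-TZVP//B3LYP-D3(BJ)/def2-SVP in the gas phase and a barrier is counted from the separated molecules, unless something else is named.

The blind forecast that the barriers would rise in the order the 1,3-dioxolan-2-yl member, the propyl member, the isopropyl member and the tert-butyl member holds as far as the calculation tells them apart: in rising order of the barrier in electronic energy above the separated molecules at ωB97M-V/def2-TZVP//B3LYP-D3(BJ)/def2-SVP in the gas phase: the 1,3-dioxolan-2-yl member, 15.4 kcal/mol; the propyl member, 18.7 kcal/mol, and the isopropyl member, 19.1 kcal/mol, and the tert-butyl member, 19.1 kcal/mol, about the same. The spread comes to a range of 3.7 kcal/mol between the lowest and the highest value of the barrier in electronic energy above the separated molecules at ωB97M-V/def2-TZVP//B3LYP-D3(BJ)/def2-SVP in the gas phase in the series.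

Does the reaction energy move from member to member alongside the barrier? In rising order of the reaction energy in electronic energy between the separate, relaxed molecules of the two sides at ωB97M-V/def2-TZVP//B3LYP-D3(BJ)/def2-SVP in the gas phase: the 1,3-dioxolan-2-yl member, -43.3 kcal/mol; the isopropyl member, -39.6 kcal/mol, and the propyl member, -39.6 kcal/mol, about the same; the tert-butyl member, -38.5 kcal/mol.

Now the transition state itself, and how the two new bonds stand there. The bond orders are of Wiberg's kind, in the IAO basis and the charges are IAO charges, at B3LYP-D3(BJ)/def2-SVP. The transition state is early in all four members. The computed structures have 2.25 Å for C2-C7 and 2.29 Å for N6-C8 at the transition state of the propyl member. Next come 2.26 Å for C2-C7 and 2.28 Å for N6-C8 at the transition state of the 1,3-dioxolan-2-yl member, and C2-C7 and N6-C8 are about equally far along at the transition state of the 1,3-dioxolan-2-yl member. Then stand 2.29 Å for C2-C7 and 2.28 Å for N6-C8 at the transition state of the isopropyl member, and at the transition state of the isopropyl member, C2-C7 and N6-C8 are about equally far along. At the transition state of the tert-butyl member, C2-C7 and N6-C8 are about equally far along, with 2.30 Å for C2-C7 and 2.26 Å for N6-C8 at the transition state of the tert-butyl member.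

Charges give another way to set the four side by side. C7 holds the group that varies, and C8 sits next to it in the ring. For C8 the calculation puts -0.17 e on C8 at the transition state of the propyl member and -0.16 e on C8 at the transition state of the 1,3-dioxolan-2-yl member. Beside these stand -0.17 e on C8 at the transition state of the isopropyl member and -0.17 e on C8 at the transition state of the tert-butyl member. At C7 the computed structures carry 0.00 e on C7 at the transition state of the propyl member and -0.03 e on C7 at the transition state of the 1,3-dioxolan-2-yl member. The remaining two have 0.00 e on C7 at the transition state of the isopropyl member and -0.01 e on C7 at the transition state of the tert-butyl member.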